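`C[CH2:2][N+:7](=C(N)N)[O-:1]`

The two bonds at issue are C2-O1 and C2-N7, in the reaction `C[CH2:2][N+:7](=C(N)N)[O-:1]>>C[CH2:2][O:1][N:7]=C(N)N`. The steps classed with this one are steps that start from one molecule, taken from a public data set and computed anew; they share one pattern of bonds with it: a carbon-oxygen bond forms and a carbon-nitrogen bond breaks. The class takes in which changing bonds share an atom and leaves out all else in a structure; in size the members go up to 10 non-hydrogen atoms.

What is the starting molecule? It is an open-chain nitrone. N7 has three neighbours: the methylene carbon C2, the oxygen O1 and an unlabelled central carbon, to which it is joined by a double bond. As drawn, N7 bears a formal positive charge and O1 a formal negative charge, and O1 is bonded to N7 alone.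

What sits at the reacting atoms? C2 belongs to an ethyl group: besides N7, it bears a methyl group and two hydrogens. The central carbon on the far side of N7 bears two amino groups.

Which atom do the changing bonds share? They share C2, which is bonded to N7 at one end of the step and to O1 at the other. C2-N7 breaks, and C2-O1 forms between atoms that are both neighbours of N7 in the reactant.

What is new in the product? It is a neutral guanidine with an ethoxy group on N7. The new C2-O1 bond gives O1 two neighbours, C2 and N7, and N7 now bears O1 and the double bond, with neither atom charged.

The two barriers told here count from the minimum at the reactant end of the path; in this class one molecule passes through the saddle point; all at B3LYP-D3(BJ)/def2-SVP in the gas phase, the geometries and harmonic frequencies too. No vibration is ever at rest; what all of them keep at absolute zero is the zero-point energy, and its change enters the barrier. This step's barrier: 64.7 kcal/mol in electronic energy, 62.7 kcal/mol with zero-point energy; the correction is -2.0 kcal/mol. 137 of this class's steps give a median correction of -2.1 kcal/mol; their middle four fifths span -2.7 kcal/mol to -0.9 kcal/mol; the step told here lies inside that range. The rule to carry over: electronic barrier less 2.1 kcal/mol gives the barrier with zero-point energy, within 1.2 kcal/mol for at least four in five counted steps. For this step the median correction gives 62.6 kcal/mol, the computed barrier 62.7 kcal/mol: a gap of 0.1 kcal/mol, inside the margin.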